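I start with the drawing. The azide `CS(=O)(=O)[N:3]=[N+:2]=[N-:9]` carries a methanesulfonyl group on N3. N2 stands in the middle, and N9 at the far end bears no group at all. The alkyne `[CH:6]#[C:5]Cc1ccc(Br)cc1` has a bromobenzyl group on C5 and a hydrogen on C6. That gives two unlike ends on each molecule, and I can pair them in two ways. Either way the product is a ring of five atoms, three nitrogens and two carbons, and two bonds form.

I write down the first pairing. N3-C5 forms and N9-C6 forms. This is the substituted carbon at substituted nitrogen path, and it leads to `CS(=O)(=O)n1nncc1Cc1ccc(Br)cc1`. There the carbon with the benzyl group ends up bonded to the nitrogen with the sulfonyl group.

Now the second pairing. N3-C6 forms and N9-C5 forms. This is the substituted carbon at terminal nitrogen path, and it leads to `CS(=O)(=O)[n:3]1[cH:6][c:5](Cc2ccc(Br)cc2)[n:9][n:2]1`. There the carbon with the hydrogen is the one bonded to the sulfonyl nitrogen, and the benzyl carbon is bonded to the bare N9. The sulfonyl group and the benzyl group stay put on their atoms in both cases. I have the fork, so what could one guess from the structures alone?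

The forecaster reasoned that the orbitals should lean toward N9-C6. It reasoned that this bias should be small for a benzyl group on an alkyne. The forecaster argued that tucking the sulfonyl group away from the benzyl methylene should cost something on the substituted carbon at substituted nitrogen path. The forecaster judged that this cost should outweigh the orbital bias. The forecaster expected that the substituted carbon at terminal nitrogen path would have the lower barrier by a small margin.

What follows is electronic energy at ωB97M-V/def2-TZVP on geometries from B3LYP-D3(BJ)/def2-SVP in the gas phase wherever nothing else is named, with each barrier counted from the separated molecules. On the barriers, the blind forecast that the substituted carbon at terminal nitrogen path would have the lower barrier does not hold: the barrier in electronic energy above the separated molecules at ωB97M-V/def2-TZVP//B3LYP-D3(BJ)/def2-SVP in the gas phase on the substituted carbon at terminal nitrogen path, 20.3 kcal/mol, is higher than that on the substituted carbon at substituted nitrogen path, 14.9 kcal/mol. The blind forecast of 1.5 kcal/mol for the gap by which the substituted carbon at terminal nitrogen path would lie below the other, both barriers taken in electronic energy above the separated molecules at ωB97M-V/def2-TZVP//B3LYP-D3(BJ)/def2-SVP in the gas phase, came out 6.9 kcal/mol too large.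

I put the two paths on one line. The barrier in electronic energy above the separated molecules at ωB97M-V/def2-TZVP//B3LYP-D3(BJ)/def2-SVP in the gas phase of the substituted carbon at terminal nitrogen path lies 5.4 kcal/mol above that of the substituted carbon at substituted nitrogen path. The substituted carbon at substituted nitrogen path is favoured over the substituted carbon at terminal nitrogen path, of the paths computed.

Next I go to the transition states and ask how far each new bond has come. Bond orders are Wiberg bond orders in the IAO basis and charges are IAO charges, at B3LYP-D3(BJ)/def2-SVP. The transition state is early in both paths. I take the substituted nitrogen pairing now. N3-C5 stands at 19% of its change in bond order at the transition state of the substituted carbon at substituted nitrogen path, and N9-C6 stands at 26% of its change in bond order. Now the terminal nitrogen pairing. N3-C6 stands at 23% of its change in bond order at the transition state of the substituted carbon at terminal nitrogen path, and N9-C5 stands at 22% of its change in bond order. At the transition state of the substituted carbon at terminal nitrogen path, N3-C6 and N9-C5 are about equally far along.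

That covers the bonds, so I turn to the charges, one atom at a time. I begin with the bare end of the azide. The charge on N9 at the transition state of the substituted carbon at substituted nitrogen path, -0.11 e, and that at the transition state of the substituted carbon at terminal nitrogen path, -0.13 e, are about the same. On to the alkyne carbons. The calculation has a charge of 0.03 e on C5 at the transition state of the substituted carbon at substituted nitrogen path and a charge of -0.22 e on C6. The other pairing shows a charge of -0.20 e on C6 at the transition state of the substituted carbon at terminal nitrogen path and a charge of -0.04 e on C5. That leaves the nitrogen with the sulfonyl group. The charge on N3 at the transition state of the substituted carbon at substituted nitrogen path, -0.48 e, is more negative than that at the transition state of the substituted carbon at terminal nitrogen path, -0.43 e.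

Does the charge on N3 go along with the barrier here?

In this pair the lower barrier in electronic energy above the separated molecules at ωB97M-V/def2-TZVP//B3LYP-D3(BJ)/def2-SVP in the gas phase goes with the more negative charge on N3 at the transition state.

Now the two products. The reaction energy in electronic energy between the separate, relaxed molecules of the two sides at ωB97M-V/def2-TZVP//B3LYP-D3(BJ)/def2-SVP in the gas phase on the substituted carbon at substituted nitrogen path, -68.3 kcal/mol, is lower than that on the substituted carbon at terminal nitrogen path, -66.9 kcal/mol. Last, I look at the level that supplied the geometries. The barrier in electronic energy above the separated molecules at B3LYP-D3(BJ)/def2-SVP in the gas phase on the substituted carbon at substituted nitrogen path, 7.1 kcal/mol, is lower than that on the substituted carbon at terminal nitrogen path, 14.4 kcal/mol.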